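`CO[C:8]1=[N:2][C@H:6](c2cccc(Cl)c2)[CH2:5]1`

A methoxy group sits on C8, a chlorophenyl group and one hydrogen sit on C6, and C5 is a methylene between C6 and C8. N2 carries no group at all. I write the step down as drawn: `CO[C:8]1=[N:2][C@H:6](c2cccc(Cl)c2)[CH2:5]1>>CO[C:8](/[N:2]=[CH:6]/c1cccc(Cl)c1)=[CH2:5]`.

The ring on the left has four atoms: C8, N2, C6 and C5. On the right there is no such ring. I commit to the bookkeeping. C5-C6 breaks. C5-C8 rises to a double bond. N2-C6 rises to a double bond. C8-N2 drops to a single bond. The methoxy group stays on C8, and the chlorophenyl group stays on C6.

As drawn, from left to right, this step is a four-electron ring opening of a 1-azetine.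

Now the energies. The level is B3LYP-D3(BJ)/def2-SVP in the gas phase and the energies are given in electronic energy, unless something else is named; a barrier is counted from the reactant at its lowest located minimum. The saddle point and the minima on both sides were optimised at that level, and every other level I use is a single point on those geometries.

Two questions are open. How high is the barrier? And how far does each number differ from one level to the next?

I start with the geometry's own level. The calculation gives a 29.1 kcal/mol barrier in electronic energy above the reactant at its lowest located minimum at B3LYP-D3(BJ)/def2-SVP in the gas phase. For the two sides I note a reaction energy in electronic energy between the separate, relaxed molecules of the two sides at B3LYP-D3(BJ)/def2-SVP in the gas phase that comes to -5.5 kcal/mol.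

Next I take the dispersion term away. That leaves a 29.0 kcal/mol barrier in electronic energy above the reactant at its lowest located minimum at B3LYP/def2-SVP//B3LYP-D3(BJ)/def2-SVP in the gas phase. Beside it I write a reaction energy in electronic energy between the separate, relaxed molecules of the two sides at B3LYP/def2-SVP//B3LYP-D3(BJ)/def2-SVP in the gas phase that comes to -6.1 kcal/mol. At B3LYP-D3(BJ)/def2-SVP, in electronic energy, the D3(BJ) dispersion term moves the barrier, counted from the reactant at its lowest located minimum, by 0.1 kcal/mol, which counts as about the same.

Now I put the dispersion term back and change the basis set. I get a 28.0 kcal/mol barrier in electronic energy above the reactant at its lowest located minimum at B3LYP-D3(BJ)/def2-TZVP//B3LYP-D3(BJ)/def2-SVP in the gas phase. The two sides come to a reaction energy in electronic energy between the separate, relaxed molecules of the two sides at B3LYP-D3(BJ)/def2-TZVP//B3LYP-D3(BJ)/def2-SVP in the gas phase that comes to -6.1 kcal/mol. Going from B3LYP-D3(BJ)/def2-SVP to B3LYP-D3(BJ)/def2-TZVP//B3LYP-D3(BJ)/def2-SVP, in electronic energy in the gas phase, lowers the barrier, counted from the reactant at its lowest located minimum, by 1.1 kcal/mol.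

I keep that basis set and change the functional. Here I note a 32.0 kcal/mol barrier in electronic energy above the reactant at its lowest located minimum at PBE0-D3(BJ)/def2-TZVP//B3LYP-D3(BJ)/def2-SVP in the gas phase. Then comes a reaction energy in electronic energy between the separate, relaxed molecules of the two sides at PBE0-D3(BJ)/def2-TZVP//B3LYP-D3(BJ)/def2-SVP in the gas phase that comes to 0.5 kcal/mol. Going from B3LYP-D3(BJ)/def2-SVP to PBE0-D3(BJ)/def2-TZVP//B3LYP-D3(BJ)/def2-SVP, in electronic energy in the gas phase, raises the barrier, counted from the reactant at its lowest located minimum, by 2.9 kcal/mol.

Two levels remain, each with a functional and a basis set of its own. I take the first of them now. On those geometries I note a 34.8 kcal/mol barrier in electronic energy above the reactant at its lowest located minimum at M06-2X/6-31G(d)//B3LYP-D3(BJ)/def2-SVP in the gas phase. For the two sides there is a reaction energy in electronic energy between the separate, relaxed molecules of the two sides at M06-2X/6-31G(d)//B3LYP-D3(BJ)/def2-SVP in the gas phase that comes to 0.3 kcal/mol. Going from B3LYP-D3(BJ)/def2-SVP to M06-2X/6-31G(d)//B3LYP-D3(BJ)/def2-SVP, in electronic energy in the gas phase, raises the barrier, counted from the reactant at its lowest located minimum, by 5.8 kcal/mol.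

One remains. For it I write down a 35.3 kcal/mol barrier in electronic energy above the reactant at its lowest located minimum at ωB97X-D/6-311+G(d,p)//B3LYP-D3(BJ)/def2-SVP in the gas phase. Next to it goes a reaction energy in electronic energy between the separate, relaxed molecules of the two sides at ωB97X-D/6-311+G(d,p)//B3LYP-D3(BJ)/def2-SVP in the gas phase that comes to 2.3 kcal/mol. Going from B3LYP-D3(BJ)/def2-SVP to ωB97X-D/6-311+G(d,p)//B3LYP-D3(BJ)/def2-SVP, in electronic energy in the gas phase, raises the barrier, counted from the reactant at its lowest located minimum, by 6.2 kcal/mol.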